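`[CoH:3]<-1(<-[C-:4]#[O+])(<-[C-]#[O+])(<-[C-]#[O+])<-[CH:1](=[CH2:2]1)C[C@]1(C(OC[C@H]1NCc1ccccc1)=O)CC=C`

Straight on cobalt sit the hydride H3, the side-on alkene C1-C2 and the carbonyl group at C4. Here is the step:

`[CoH:3]<-1(<-[C-:4]#[O+])(<-[C-]#[O+])(<-[C-]#[O+])<-[CH:1](=[CH2:2]1)C[C@]1(C(OC[C@H]1NCc1ccccc1)=O)CC=C>>[Co:3](<-[C-]#[O+])(<-[C-]#[O+])(<-[C-:4]#[O+])[CH2:2][CH2:1]C[C@]1(C(=O)OC[C@H]1NCc1ccccc1)CC=C`

What happens here is a hydride shift from cobalt to the inner carbon of a bound alkene. Further out, C1 carries a methylene link to the quaternary carbon of a five-membered lactone ring. That carbon also bears an allyl arm, and the ring carbon next to it bears a benzylamino group. In the drawn end, cobalt sits on C2 as a primary alkyl, with the lactone, allyl and benzylamino groups still in place. At the start Co3 bears three carbon monoxide ligands. The alkene starts lined up with the bond from Co3 to H3. On Co3, C4 starts opposite H3. C1-H3 forms, and Co3-H3 and Co3-C1 pass into an agostic contact. OrbMol v2 (a neural network potential) yielded both energies and geometries; OrbMol v2 was fitted to ωB97M-V/def2-TZVPD, and a small network trained at this level on similar steps corrected geometries and energies alike. All three points were computed with paired spins, as a singlet.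

The forecaster had the structures, the type of step, the method and a remark on the start, but no number. The forecaster began from a saturated hydride turning into an unsaturated primary alkyl, where the lost alkene hold was only partly repaid, though the strong new carbon-hydrogen bond and a weak agostic contact from a neighbouring carbon-hydrogen bond would give some stabilisation back. It took hydride migration on a first-row metal with the alkene already lined up as very easy, with a weak metal-hydrogen bond and little reorganisation, and it counted on the strongly accepting carbonyl at C4 to weaken that bond further. Delivery to C1 kept cobalt on terminal C2, away from the bulky quaternary lactone centre, yet the alkyl branch on C1 would nudge the barrier up a little. The benzylamine and allyl arms were remote, good for weak dispersion contacts at most. It called the step modestly downhill, with the unsaturated product limiting the driving force. It pictured an early to central, four-centred saddle point, with the hydrogen still mostly bound to the metal.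

Now for the calculation: how tall is the barrier? The measure is gas-phase electronic energy, from the starting minimum. The path crosses a saddle point 2.8 kcal/mol above the start. The barrier rests on a single initial conformer. The guess for the barrier, 7.0 kcal/mol, came out 4.2 kcal/mol too high. The second minimum sits 4.9 kcal/mol below the first. The guess for end minus start, -5.0 kcal/mol, lay 0.1 kcal/mol too low. The profile also gives 7.7 kcal/mol for the reverse step. One barrier of the step, forward or back, is near the method's error. Electronic energies include no zero-point energy, and a hydrogen moves in this step.

Where does the migrating hydrogen sit along the way? C1-H3 is 1.64 Å at the top of the barrier and 1.17 Å in the final form. The guess for C1-H3 in the transition state, 1.72 Å, proved 0.08 Å too long. At the top of the barrier Co3-H3 comes to 1.49 Å; it is 1.48 Å in the starting form and 1.73 Å in the final form. On Co3-H3 at the saddle the forecaster said 1.55 Å, which is 0.06 Å too long. What about the carbons on the metal? In the starting form Co3-C1 is 2.26 Å, at the top of the barrier 2.15 Å, in the final form 2.23 Å. Co3-C2 runs from 2.08 Å at the top of the barrier to 1.96 Å in the final form. C1-C2 moves from 1.36 Å in the starting form to 1.40 Å at the top of the barrier and to 1.50 Å in the final form. And the four-atom core at the top? The angle C2-Co3-H3 measures 88° at the top of the barrier, and the angle Co3-H3-C1 measures 86° at the top of the barrier. At the end H3 and C1 are held by Co3 in an agostic contact, which the drawing does not show. Forms with the ligands rearranged were not computed. Which carbon ends on cobalt was set by the drawing and not found by the calculation.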